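Two diazo compounds, one alkyne. On one side the diazo compound is `C[Si](C)(C)[CH:2]=[N+:8]=[N-:4]`, with the trimethylsilyl group sitting directly on the diazo carbon C2. On the other it is `CC(C)(C)OC(=O)[CH:2]=[N+:8]=[N-:4]`, with the tert-butoxycarbonyl group on that same C2. The alkyne is `C[C:6]#[C:3]C(F)F`: C3 carries the difluoromethyl group and C6 the methyl group. Drawn with labels, the silyl case is `C[Si](C)(C)[CH:2]=[N+:8]=[N-:4].C[C:6]#[C:3]C(F)F>>C[Si](C)(C)[C@H:2]1[N:8]=[N:4][C:6](C)=[C:3]1C(F)F`. Two bonds form, C2-C3 and N4-C6, and C2, C3, C6, N4 and N8 end up as a five-membered ring. C2-N8 drops to a single bond, and C3-C6 drops to a double bond. The one change therefore sits on an atom that gains a bond: C2 itself.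

From the structures one would expect the same cycloaddition in both cases. The forecaster reasoned that the filled orbital of the diazo system would push into the empty orbital of the alkyne, so that electron density on C2 would speed the reaction. It expected the ester group to draw the charge of C2 into the carbonyl and to stabilise the reactant. That conjugation would be partly lost at the saddle point, and the barrier would go up with it. The forecaster argued that the silyl group would be a mild donor and would leave C2 more electron-rich. It concluded that the trimethylsilyl member would have the lower barrier, and it guessed a size for the gap.

The level is ωB97M-V/def2-TZVP//B3LYP-D3(BJ)/def2-SVP in the gas phase, the energies are given in electronic energy and a barrier is counted from the complex of the two partners, unless something else is named. On the order of the two members, the blind forecast that the trimethylsilyl member would have the lower barrier holds: the barrier in electronic energy above the complex of the two partners at ωB97M-V/def2-TZVP//B3LYP-D3(BJ)/def2-SVP in the gas phase for the trimethylsilyl member, 19.0 kcal/mol, is lower than that for the tert-butoxycarbonyl member, 23.5 kcal/mol. The blind forecast of 3.0 kcal/mol for the gap by which the trimethylsilyl member would lie below the other, both barriers taken in electronic energy above the complex of the two partners at ωB97M-V/def2-TZVP//B3LYP-D3(BJ)/def2-SVP in the gas phase, came out 1.5 kcal/mol too small, which counts as a hit. From one member to the other, the barrier in electronic energy above the complex of the two partners at ωB97M-V/def2-TZVP//B3LYP-D3(BJ)/def2-SVP in the gas phase of the tert-butoxycarbonyl member lies 4.5 kcal/mol above that of the trimethylsilyl member.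

Now the two transition states. The varied group stands on C2. The bonds to ask about are C2-C3 and then N4-C6, the new bond at the other end of the diazo unit. The bond orders are of Wiberg's kind, in the IAO basis, at B3LYP-D3(BJ)/def2-SVP. The two members are about the same in the C2-C3 distance, the N4-C6 distance, the share of its change in bond order that C2-C3 has made and the share of its change in bond order that N4-C6 has made, all at the transition state. The transition state is early in both members.

The step ends in the ring, drawn as `CC1=C(C(F)F)[C@@H]([Si](C)(C)C)N=N1` and `CC1=C(C(F)F)[C@H](C(=O)OC(C)(C)C)N=N1`. Where the step ends, the reaction energy in electronic energy between the minima at the two ends of the path at ωB97M-V/def2-TZVP//B3LYP-D3(BJ)/def2-SVP in the gas phase for the tert-butoxycarbonyl member, -44.9 kcal/mol, is higher than that for the trimethylsilyl member, -55.0 kcal/mol.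

Last, the barriers once more, from the geometry calculation. The trimethylsilyl member has a 16.8 kcal/mol barrier in electronic energy above the complex of the two partners at B3LYP-D3(BJ)/def2-SVP in the gas phase for the trimethylsilyl member. The tert-butoxycarbonyl member has a 22.2 kcal/mol barrier in electronic energy above the complex of the two partners at B3LYP-D3(BJ)/def2-SVP in the gas phase for the tert-butoxycarbonyl member.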